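In the step `C[C@@H]1[C@H]2[C@@H]1[CH2:9][O:7]2>>C[C@@H]1[C@H]2[C@@H]1[C-:9]=[O+:7]2.[H][H]`, C9 is a methylene carbon that bears H9a and H9b and is bonded to the ring oxygen O7: which bonds change at these atoms, and what do C9 and O7 bear in the product?

A class here gathers steps in which the same bonds change; in this step a hydrogen-hydrogen bond forms, two carbon-hydrogen bonds break and a carbon-oxygen single bond becomes a double bond; its fellow members are steps that start from one molecule, from two public data sets, recomputed here. Membership goes by the changing bonds and by which of them share an atom, not by what else the molecule bears; the largest member has 8 non-hydrogen atoms.

The reactant `C[C@H]1[C@H]2[CH2:9][O:7][C@@H]12` has six non-hydrogen atoms: five ring atoms and a methyl group. Its ring atoms make up a three-membered carbon ring and a four-membered ring holding C9 and O7, and the two rings share one carbon-carbon bond. The methyl group stands on the carbon of the three-membered ring outside the shared bond. Besides O7, C9 has one of the shared carbons as its neighbour; O7 is bonded to C9 and to the other shared carbon. C9-H9a and C9-H9b break, and H9a-H9b forms, giving the hydrogen molecule `[H][H]`. At the saddle point C9, H9a and H9b form a three-membered ring, and O7 lies outside it. C9-O7 rises to a double bond. In `C[C@H]1[C@H]2[C-:9]=[O+:7][C@@H]12`, C9 bears no hydrogen and a formal negative charge, and O7 bears a formal positive charge.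

The two barriers are taken from the minimum at the reactant end of the path; one level serves throughout, B3LYP-D3(BJ)/def2-SVP in the gas phase, for geometries and harmonic frequencies too; in this class one molecule passes through the saddle point. Zero-point energy is what a molecule's vibrations keep at absolute zero; a barrier takes in its change from starting point to saddle point. This step's barrier goes from 88.0 kcal/mol in electronic energy to 80.8 kcal/mol with zero-point energy: by -7.2 kcal/mol. Among 64 steps of this class the correction runs from -7.0 kcal/mol to -6.3 kcal/mol in four cases of five, with -6.6 kcal/mol as its median; the step told here lies under that range. Taking 6.6 kcal/mol off the electronic barrier of each of these steps gave the one with zero-point energy to within 0.4 kcal/mol in at least four cases in five: the margin to keep. Tried on this step: 88.0 kcal/mol with 6.6 kcal/mol taken off comes to 81.4 kcal/mol; the calculation gives 80.8 kcal/mol: 0.6 kcal/mol off, outside the margin.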